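What happens, bond by bond, when this bicyclic cage gives up dinitrogen, and how high is the climb?

Good question, and we can start from the drawing alone: `CO[C@H]1[C@H](C=O)[C@@:2]2(C)[N:4]=[N:7][C@@H:1]1[N:8]=[N:6]2>>CO[C@H]1[C@H](C=O)[C:2](C)=[N:4][N:7]=[CH:1]1.[N:8]#[N:6]`. C2 carries a methyl group, and its ring neighbour carries the formyl group. C1 carries a hydrogen, and its ring neighbour carries the methoxy group. C1 and C2 are the bridgeheads: they are joined through N7 and N4, through N8 and N6, and through the two carbons that bear the formyl and methoxy groups.

Now compare the two sides of the arrow. Two bonds break, C2-N6 and N8-C1, and N8 and N6 leave as dinitrogen. C2-N4 rises to a double bond, C1-N7 rises to a double bond, N8-N6 rises to a triple bond, and N7-N4 drops to a single bond. The remaining molecule keeps a six-membered ring. The step drawn here, read from left to right, is a retro-Diels-Alder loss of dinitrogen from the bicyclic adduct of an azine and an alkene.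

Before any numbers, here is what a forecaster expected from these structures alone. The forecaster reasoned that both bridge bonds would stretch at once, in a single stage with no intermediate. The methyl-bearing C2 should hold the weaker bond, so C2-N6 was expected to change before N8-C1. The forecaster judged that the transition state should be early because the step should release so much energy. The forecaster reasoned that the barrier should be low and that the formyl and methoxy groups should matter only slightly.

Two conventions come before the path itself. Unless the sentence names something else, read every energy as electronic energy at B3LYP-D3(BJ)/def2-SVP in the gas phase and every barrier as measured from the minimum at the reactant end of the path. For the bonds, the charges are IAO charges and the bond orders are of Wiberg's kind, in the IAO basis.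

Now keep your eye on C2-N6 and N8-C1. At 5% of the stretch of the path in which the bonds change, the electronic energy at B3LYP-D3(BJ)/def2-SVP in the gas phase is 2.8 kcal/mol above the minimum at the reactant end of the path, with C2-N6 at 1.59 Å (bond order 0.85), N8-C1 at 1.54 Å (0.90).

Where does the transition state lie? The transition state is reached at 30% of the stretch of the path in which the bonds change. The blind forecast that the transition state would be early does not hold: at the transition state the two breaking bonds stand, on average, at 42% of their change in bond order; under 40% counts as early and over 60% as late, so it is central; the per cent of the stretch measures something else, the place on the way.

How high does it stand? The calculation gives a barrier that comes to 12.3 kcal/mol in electronic energy above the minimum at the reactant end of the path at ωB97M-V/def2-TZVP//B3LYP-D3(BJ)/def2-SVP in the gas phase. Beside it stands a barrier that comes to 9.5 kcal/mol in electronic energy above the minimum at the reactant end of the path at B3LYP-D3(BJ)/def2-SVP in the gas phase. The blind forecast of 12.0 kcal/mol for the barrier in electronic energy above the minimum at the reactant end of the path at B3LYP-D3(BJ)/def2-SVP in the gas phase turned out 2.5 kcal/mol too high.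

Do C2-N6 and N8-C1 change together or one after the other? C2-N6 is half changed at 33% of the stretch of the path in which the bonds change, and N8-C1 is half changed at 37% of that stretch. The blind forecast that C2-N6 would change before N8-C1 along the path stays open: the calculation does not settle it.

As to the profile as a whole, the forecast that the path would run in one stage holds: the path has a single stage.

Then look at C2-N6 and N8-C1 once more. At 100% of the stretch of the path in which the bonds change, the electronic energy at B3LYP-D3(BJ)/def2-SVP in the gas phase is 19.7 kcal/mol below the minimum at the reactant end of the path, with C2-N6 at 2.49 Å (bond order 0.04), N8-C1 at 2.47 Å (0.05).

At 100% of that stretch the path is not yet at its end: the energy there lies 15.7 kcal/mol above the minimum at the product end of the path. The step has a reaction energy of -35.4 kcal/mol in electronic energy between the minima at the two ends of the path at B3LYP-D3(BJ)/def2-SVP in the gas phase.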